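`C[Si](C)(C)C/[CH:2]=[CH:4]/[CH2:3][S@:8](C)=[O:5]`

The bonds to be made and broken, C2-O5 and C3-S8, are read from the reaction as drawn: `C[Si](C)(C)C/[CH:2]=[CH:4]/[CH2:3][S@:8](C)=[O:5]>>C[Si](C)(C)C[C@@H:2]([O:5][S:8]C)[CH:4]=[CH2:3]`. The step drawn here, read from left to right, is a [2,3]-sigmatropic rearrangement of an allylic sulfoxide or selenoxide (the Mislow-Evans type). The reactant `C[S@:8](=[O:5])[CH2:3]/[CH:4]=[CH:2]/C[Si](C)(C)C` is an open-chain sulfoxide with no formal charge drawn. Its sulfur, S8, carries a methyl group, the oxygen O5 by a double bond, and the methylene carbon C3, and it is drawn as a stereocentre. C3 is bonded to S8 and to C4, and C4 is joined to C2 by a trans double bond. C2 bears one hydrogen and a trimethylsilylmethyl group, that is, a methylene carbon attached to a silicon atom with three methyl groups. No bond of this group changes as drawn. The reacting atoms lie along one unbranched chain, running O5, S8, C3, C4, C2, and the two ends of this chain, O5 and C2, are the atoms that become bonded. One molecule gives one isomeric molecule, and no atom is gained or lost. C3-S8 breaks and C2-O5 forms, while C2-C4 and S8-O5 each drop to a single bond and C4-C3 rises to a double bond, all in the same step. The product `[CH2:3]=[CH:4][C@@H:2](C[Si](C)(C)C)[O:5][S:8]C` is a sulfenate ester. New in it are the bond from C2 to O5 and the terminal double bond between C4 and C3. C2 is now a stereocentre bearing O5, C4, one hydrogen and the trimethylsilylmethyl group, and S8 now bears O5 and its methyl group. Gas phase, electronic energies, barriers from the reactant at its lowest located minimum; the geometries come from B3LYP-D3(BJ)/def2-SVP. From B3LYP-D3(BJ)/def2-SVP to ωB97M-V/def2-TZVP this step's barrier goes from 13.5 kcal/mol to 25.8 kcal/mol: by +12.3 kcal/mol. Among the 63 steps of its class computed alike the median move is +12.1 kcal/mol; between +7.2 kcal/mol and +13.2 kcal/mol lie eight of ten: this step lies inside that span. Add the class's median to a barrier at B3LYP-D3(BJ)/def2-SVP: in eight of ten or more of these steps the sum lay within 4.9 kcal/mol of the barrier at ωB97M-V/def2-TZVP; on a next step of the class allow for as much. This step's own sum, 25.6 kcal/mol, misses its barrier at ωB97M-V/def2-TZVP by 0.2 kcal/mol: within the allowance; without the median added the miss is 12.3 kcal/mol; this step is itself among the 63 steps counted.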